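Both reactions start from the same molecule, `[BH3-:5][NH3+:3]`, in which H5 sits on B5 and H3 on N3. Its counterpart carries a carbonyl group: `COC[CH:2]=[O:4]` in the methoxymethyl member and `[CH2:2]=[O:4]` in the hydrogen member. As drawn, H5-C2 and H3-O4 form, B5-H5 and H3-N3 break, and C2-O4 drops to a single bond. The two reactions differ at C2 alone, where one member bears a methoxymethyl group and the other a hydrogen. The change therefore stands directly on a reacting atom, and the oxygen of the new group is one carbon removed from C2.

From the structures one would expect the added carbon at C2 to donate some density into the carbonyl and to push the barrier up. The forecaster reasoned that two effects would pull the other way. It reasoned that the oxygen of the group would withdraw density and keep C2 electrophilic. The forecaster thought that this oxygen could accept a contact from a spare hydrogen on nitrogen. The forecaster judged that this contact would be a stabilization closed to the hydrogen member, and that it would outweigh the cost of the added carbon. The forecaster concluded that the methoxymethyl member would have the lower barrier, and it guessed the size of the gap.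

Energies are given in electronic energy at ωB97M-V/def2-TZVP//B3LYP-D3(BJ)/def2-SVP in the gas phase, unless something else is named, and a barrier is counted from the separated molecules. On the direction of the change, the blind forecast that the methoxymethyl member would have the lower barrier does not hold: the barrier in electronic energy above the separated molecules at ωB97M-V/def2-TZVP//B3LYP-D3(BJ)/def2-SVP in the gas phase for the methoxymethyl member, 4.3 kcal/mol, is higher than that for the hydrogen member, 2.0 kcal/mol. The blind forecast of 1.5 kcal/mol for the gap by which the methoxymethyl member would lie below the other, both barriers taken in electronic energy above the separated molecules at ωB97M-V/def2-TZVP//B3LYP-D3(BJ)/def2-SVP in the gas phase, came out 3.8 kcal/mol too large. In the calculation, the barrier in electronic energy above the separated molecules at ωB97M-V/def2-TZVP//B3LYP-D3(BJ)/def2-SVP in the gas phase of the methoxymethyl member lies 2.3 kcal/mol above that of the hydrogen member.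

The discussion now turns to the structures at the saddle points. By bond order is meant the Wiberg bond order in the IAO basis, by charge the IAO charge, at B3LYP-D3(BJ)/def2-SVP. Turning to the two transition states, the transition state is early in both members. The bond to ask about next is H5-C2, which forms on the atom that carries the group. H5-C2 is further along than H3-O4 at the transition state of the hydrogen member, and at the transition state of the hydrogen member, H5-C2 is further along than H3-N3. H5 is still attached to B5 at this point, and the matching bond is B5-H5. At the transition state of the hydrogen member, B5-H5 and H5-C2 are about equally far along, and B5-H5 and H5-C2 are about equally far along at the transition state of the methoxymethyl member. Set against the bonds of H3, at the transition state of the hydrogen member, H3-O4 is less advanced than B5-H5, and at the transition state of the hydrogen member, B5-H5 is further along than H3-N3. B5-H5 is further along than H3-O4 at the transition state of the methoxymethyl member, and B5-H5 is further along than H3-N3 at the transition state of the methoxymethyl member. H3 itself stands between N3 and O4. H3-O4 and H3-N3 are about equally far along at the transition state of the hydrogen member, and H3-O4 and H3-N3 are about equally far along at the transition state of the methoxymethyl member.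

Across the pair, the two members are about the same in the share of its change in bond order that H3-O4 has made, the share of its change in bond order that H5-C2 has made, the share of its change in bond order that H3-N3 has made, the share of its change in bond order that B5-H5 has made, the charge on H3, the charge on N3, the charge on B5 and the charge on H5, all at the transition state. The carbonyl atoms remain to be compared. At the carbon that bears the group, the charge on C2 at the transition state of the hydrogen member, 0.07 e, is more negative than that at the transition state of the methoxymethyl member, 0.18 e. The oxygen O4 shows a charge of -0.54 e on O4 at the transition state of the methoxymethyl member, beside a charge of -0.52 e on O4 at the transition state of the hydrogen member. Where the step ends, the reaction energy in electronic energy between the separate, relaxed molecules of the two sides at ωB97M-V/def2-TZVP//B3LYP-D3(BJ)/def2-SVP in the gas phase for the hydrogen member, -28.6 kcal/mol, and that for the methoxymethyl member, -27.8 kcal/mol, are about the same. Finally, the barrier in electronic energy above the separated molecules at B3LYP-D3(BJ)/def2-SVP in the gas phase for the methoxymethyl member, -1.4 kcal/mol, is higher than that for the hydrogen member, -4.0 kcal/mol.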